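Let us stand at the board and begin where the forecaster began. The forecaster thought at once of a sigmatropic shift of the Claisen kind. We write the reactant, `CO[C:2]([O:9][CH2:6][C:5](OC(F)(F)F)=[CH2:7])=[CH2:1]`, and next to it the product, `CO[C:2](=[O:9])[CH2:1][CH2:7][C:5](OC(F)(F)F)=[CH2:6]`. Reading the drawing: C2 carries a methoxy group, the methylene C1 and the oxygen O9. O9 is bonded to the methylene C6, C6 to C5, and C5 carries the trifluoromethoxy group and the methylene C7. In the product C1 is joined to C7, O9 is a carbonyl oxygen on C2, and C6 is a terminal methylene on C5. The atoms C1, C2, O9, C6, C5 and C7 are the ones that matter, and the arrangement we are asked about is the boat.

Now the forecaster's reasoning, kept brief. The forecaster reasoned that the methoxy group on C2 would make that end of the molecule a strong electron donor. It reasoned that the carbon-oxygen bond at C6 should therefore loosen while the new carbon-carbon bond would still be long. The forecaster argued that making an ester carbonyl should release a great deal of energy, so that the barrier would be brought down and the saddle point would be pulled toward the reactant side. The forecaster judged that the trifluoromethoxy group on C5 would disturb the barrier only slightly. The forecaster assumed that a boat would cost extra over a chair through eclipsing and poorer overlap, and it reasoned that this penalty should be added to the chair value it had in mind. That is how one would arrive at a barrier, at two lengths and at a position for the transition state.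

We turn to the calculation, geometry to begin with. We ask how far apart the two methylene carbons stand at the top of the path. The optimised saddle point, with its ring of six reacting atoms in the boat shape, shows a C1-C7 distance of 2.47 Å at the transition state, against a C1-C7 distance of 1.53 Å at the product end of the path. The blind forecast of 2.30 Å for C1-C7 at the transition state is 0.17 Å shorter than the calculated value.

Next we look across the ring at the ether linkage. This bond starts with an O9-C6 distance of 1.41 Å at the reactant end of the path, and the saddle point has an O9-C6 distance of 1.84 Å at the transition state. On this length, the forecast of 2.05 Å for O9-C6 is 0.21 Å longer than the calculated value.

Lengths are one way to look at a bond; bond orders are another, and we need a convention for them: charges are IAO charges and bond orders are Wiberg bond orders in the IAO basis, at B3LYP-D3(BJ)/def2-SVP. In the calculation we find a bond order of 0.26 for C1-C7 at the transition state and a bond order of 0.50 for O9-C6. The other four bonds of the ring can be read the same way. On the side of C2 there is a bond order of 1.31 for C2-O9 and a bond order of 1.47 for C1-C2. On the side of C5 there is a bond order of 1.29 for C6-C5 and a bond order of 1.56 for C5-C7. Put as progress, C1-C7 stands at 27% of its change in bond order, and O9-C6 stands at 47% of its change in bond order. At the transition state, C1-C7 is less advanced than O9-C6. We also note that on average the two forming and breaking bonds stand at 37% of their change in bond order at the transition state, with a synchronicity of 0.72 at the transition state, and that the path runs in one stage. Where does that place the saddle point along the way? The blind forecast that the transition state would be early holds: the saddle point is early.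

The charges deserve a glance while we are here. For the oxygen we have O9 with a charge of -0.34 e at the reactant end of the path and O9 with a charge of -0.43 e at the transition state. For the carbon it leaves we have C6 with a charge of -0.04 e at the reactant end of the path and C6 with a charge of -0.12 e at the transition state.

Only now the energies, and a word on how we count them: unless something else is named, an energy here is an electronic energy at ωB97M-V/def2-TZVP on geometries from B3LYP-D3(BJ)/def2-SVP in the gas phase, and a barrier is counted from the reactant at its lowest located minimum. The rearrangement comes with a reaction energy of -39.1 kcal/mol in electronic energy between the separate, relaxed molecules of the two sides at ωB97M-V/def2-TZVP//B3LYP-D3(BJ)/def2-SVP in the gas phase. What does a surrounding medium do to the climb? In the polar case, going from the gas phase to the SMD (solvation model based on density) continuum model of acetonitrile at B3LYP-D3(BJ)/def2-SVP, in electronic energy, moves the barrier, counted from the reactant at its lowest located minimum, by 0.6 kcal/mol, which counts as about the same. In the other case, going from the gas phase to the SMD (solvation model based on density) continuum model of toluene at B3LYP-D3(BJ)/def2-SVP, in electronic energy, moves the barrier, counted from the reactant at its lowest located minimum, by 0.5 kcal/mol, which counts as about the same. The choice of functional is the remaining question, so we write two entries on the board. One is a 23.6 kcal/mol barrier in electronic energy above the reactant at its lowest located minimum at B3LYP-D3(BJ)/def2-SVP in the gas phase. The other is a 28.6 kcal/mol barrier in electronic energy above the reactant at its lowest located minimum at ωB97M-V/def2-TZVP//B3LYP-D3(BJ)/def2-SVP in the gas phase. The blind forecast of 30.0 kcal/mol for the barrier in electronic energy above the reactant at its lowest located minimum at ωB97M-V/def2-TZVP//B3LYP-D3(BJ)/def2-SVP in the gas phase lies 1.4 kcal/mol over the calculated value and counts as a hit.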